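The drawn reaction is `O[C@@H](CNC(c1ccc(-[c:4]2[n:8][n:6][c:2]([n:1][n:7]2)C)cc1)=O)C1=C/C=C\C=C/C=C\1.[CH:5]1[C@H]2CC[C@H](C2)[CH:11]=1>>C(NC(c1ccc(cc1)[C@:4]12[N:8]=[N:6][C@@:2](C)([C@H:11]3[C@@H]4CC[C@@H](C4)[C@@H:5]23)[N:1]=[N:7]1)=O)[C@H](O)C1/C=C\C=C/C=C\C=1`. As drawn, the step is a cycloaddition of an alkene to a tetrazine, as far as the bicycle that still holds nitrogen. The substrate has a six-membered ring of four nitrogens and two carbons, with C2 and C4 opposite each other. C2 carries the methyl group. C4 carries a para-substituted phenyl ring, whose amide side chain ends in an eight-membered carbon ring. The norbornene offers the double bond C5-C11. Two bonds form, C4-C5 and C2-C11. In the product C2 and C4 are joined by two nitrogen bridges, N1-N7 and N8-N6, each drawn as a double bond. A third bridge runs through C5-C11, drawn there as a single bond.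

The forecaster was shown the drawings, the changing bonds, the method and the questions, and no number. The forecaster reasoned that the four ring nitrogens would lower the acceptor orbital of the substrate. It thought that the high-lying, pre-distorted pi bond of the norbornene would also ease the barrier. The forecaster judged that the methyl and para-amidophenyl groups would leave this substrate less reactive than the parent tetrazine, though not greatly so. The forecaster assumed that dispersion attraction between the two molecules would offset much of the distortion cost. It reasoned that electronic energies counted from separated molecules would carry no entropy penalty. The forecaster expected the two new bonds to differ only slightly in length. It reasoned that pyramidalizing C4 would sacrifice its conjugation with the aryl ring and bring the alkene closer to that substituent, so C4-C5 should be the longer bond. The forecaster expected the smaller methyl-bearing C2 to pyramidalize more cheaply, so C2-C11 should be the shorter one.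

The neural network potential OrbMol v2 yielded both energies and geometries. The potential approximates ωB97M-V/def2-TZVPD. Geometries and energies both carry a correction from a small network trained on similar steps at the potential's target DFT level. Counting starts at the isolated molecules, with gas-phase electronic energy. How high is the step? The calculation gives a 7.9 kcal/mol barrier; the blind forecast of 9.0 kcal/mol for the barrier came out 1.1 kcal/mol too high. The step as drawn comes with a reaction energy of -29.3 kcal/mol between the separate, relaxed molecules of both sides. The barrier belongs to a single starting conformer.

GFN2-xTB supplied both the charges and the Wiberg bond orders. How far have the bonds changed at the saddle point? The two new bonds carry a bond order of 0.26 for C4-C5 at the saddle and a bond order of 0.30 for C2-C11. The alkene bond shows a bond order of 1.52 for C5-C11. Around C4 the ring bonds have a bond order of 1.22 for N7-C4 and a bond order of 1.25 for C4-N8. Around C2 they have a bond order of 1.22 for C2-N1 and a bond order of 1.25 for C2-N6. The two nitrogen-nitrogen bonds show a bond order of 1.55 for N1-N7 and a bond order of 1.51 for N8-N6. Charge has shifted between the molecules as well: the substrate has taken up electron density at the saddle point, and the norbornene has given up electron density at the saddle point.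

Now the distances. The two new bonds appear with C4-C5 measuring 1.56 Å at the end of the path and C2-C11 measuring 1.55 Å at the product end. Set beside them stands C4-C5 measuring 2.20 Å at the transition state; the forecast of 2.27 Å for C4-C5 turned out 0.07 Å too long. The other new bond has C2-C11 measuring 2.15 Å at the transition state; the forecast of 2.20 Å for C2-C11 was 0.05 Å too long.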